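Every bond survives this step: the piperazine ring, the methyl group on its ring carbon, the urea arm with its nitrophenyl group and the tertiary butyl carbonyl group all keep their connections, and start and end share one drawing, `C1[CH2:5][N:2]([C:3]([C:4](C)(C)C)=[O:1])[CH2:6][C@H](C)N1C(=O)Nc1ccc(cc1)[N+](=O)[O-]`. The moving part is C3-N2, which joins the carbonyl carbon C3 to the ring nitrogen N2. The step is a turn about the bond from carbon to nitrogen in a tertiary amide. The carbonyl carbon carries the tertiary butyl group through C4, while N2 holds the ring methylenes C5 and C6, of which C6 is bonded to the ring carbon bearing the methyl group. The neural network potential OrbMol v2 produced both energies and geometries.

The forecaster began from the axis C3-N2, which carried partial double-bond character that had to be given up at the saddle, and took an ordinary dialkyl amide in the gas phase as the baseline. The tertiary butyl group on C3 struck the forecaster as the decisive feature, for in the planar minimum it pressed against the ring methylene on its side, C6 at the start, straining the ground state, forcing some twisting and weakening the resonance. At the saddle the ring plane would stand roughly perpendicular to the carbonyl plane and relieve much of that clash, which argued for a barrier well under the baseline. The urea on the other ring nitrogen, with its electron-poor nitrophenyl group, seemed too distant to count for much, adding only a little through a mild electron pull that the forecaster mistakenly thought favoured donation from N2, though such a pull weakens that donation. The ring methyl beside C6, probably axial to avoid the urea, appeared to worsen the contact with C6, which made the start the less comfortable rotamer or about level with the end and trimmed the barrier a little further. For the axis itself, the forecaster reasoned that N2 would pyramidalise at the saddle, leaving essentially a single bond between a carbonyl carbon and an amine nitrogen, stretched further by the bulk.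

Gas-phase electronic energy is meant, measured from the starting form. The step requires a climb of 12.1 kcal/mol to the saddle point. The barrier is that of a single starting conformer. The guess of 12.0 kcal/mol for the barrier ended up 0.1 kcal/mol too low. End minus start is 0.8 kcal/mol, too little to call one the lower. Just one of the two paths over the top was calculated.

The geometry follows the carbonyl group round the axis. The side of O1 is held by C5 at the start and by C6 at the end. At the transition state C5 and C6 straddle the carbonyl plane and lean toward O1. The torsion angle O1-C3-N2-C6 goes from about 170° through 65° at the saddle point to about -5°, and at the start the dihedral angle O1-C3-N2-C5 is about 0°, at the transition state -66°, at the end about -170°. At the start C3-N2 is 1.37 Å, at the transition state 1.44 Å, at the end 1.38 Å. The forecast of 1.44 Å for the axis at the saddle point met the computed value. The total of the bond angles around N2 is 359° at the start, about 340° in the transition state and 358° at the end. C3-C4 measures 1.52 Å in the transition structure, against 1.54 Å at the start and 1.54 Å at the end, and C3-O1 comes to 1.20 Å at the transition state, against 1.22 Å at the start and 1.22 Å at the end. The potential imitates ωB97M-V/def2-TZVPD.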